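On the board we have `[H]/N=[C:1](\C)[N:7](N)/[C:4](C)=[N:6]/C>>[H]/N=[C:1](\C)[N:6](C)/[C:4](C)=[N:7]/N`. On the left, C1 carries a methyl group and a double bond to a nitrogen that bears one hydrogen, and it is bonded to N7. N7 carries an amino group and is bonded to C4. C4 carries a methyl group and a double bond to N6, and N6 carries a methyl group. On the right, N6 is bonded to C1, to C4 and to its methyl group, while N7 keeps its amino group and holds C4 by a double bond.

So C1 passes from N7 to N6. The new bond C1-N6 forms and N7-C1 breaks. In the same step N7-C4 rises to a double bond and C4-N6 drops to a single bond. At the saddle point the reacting atoms C1, N7, C4 and N6 form a ring of four atoms. The saddle point and the minima on both sides are optimised at B3LYP-D3(BJ)/def2-SVP in the gas phase.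

How high does the saddle point stand above the reactant end of the path? What reaction energy goes with it? And how far do these numbers differ from level to level?

We fix our convention before we write anything down: energies are given in electronic energy at B3LYP-D3(BJ)/def2-SVP in the gas phase, unless something else is named, and a barrier is counted from the minimum at the reactant end of the path. In the calculation the step has a barrier of 42.7 kcal/mol in electronic energy above the minimum at the reactant end of the path at B3LYP-D3(BJ)/def2-SVP in the gas phase. Between its two ends we write a reaction energy in electronic energy between the minima at the two ends of the path at B3LYP-D3(BJ)/def2-SVP in the gas phase that comes to -1.1 kcal/mol.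

Every further level is a single point on those optimised structures. Next on the board stands B3LYP/def2-SVP, which leaves out the dispersion term. Here the step has a barrier of 42.6 kcal/mol in electronic energy above the minimum at the reactant end of the path at B3LYP/def2-SVP//B3LYP-D3(BJ)/def2-SVP in the gas phase. For the two ends we note a reaction energy in electronic energy between the minima at the two ends of the path at B3LYP/def2-SVP//B3LYP-D3(BJ)/def2-SVP in the gas phase that comes to -0.8 kcal/mol. What does the dispersion term do to the barrier? At B3LYP-D3(BJ)/def2-SVP, in electronic energy, the D3(BJ) dispersion term moves the barrier, counted from the minimum at the reactant end of the path, by 0.1 kcal/mol, which counts as about the same.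

Last on the board stands a level with another functional and another basis set. Its single points give the step a barrier of 42.7 kcal/mol in electronic energy above the minimum at the reactant end of the path at M06-2X/def2-TZVP//B3LYP-D3(BJ)/def2-SVP in the gas phase. For the two ends we note a reaction energy in electronic energy between the minima at the two ends of the path at M06-2X/def2-TZVP//B3LYP-D3(BJ)/def2-SVP in the gas phase that comes to -2.2 kcal/mol. How far does that barrier sit from the one at the level of the optimisation? Set against B3LYP-D3(BJ)/def2-SVP, M06-2X/def2-TZVP//B3LYP-D3(BJ)/def2-SVP moves the barrier, counted from the minimum at the reactant end of the path, by 0.0 kcal/mol, which counts as about the same, both in electronic energy in the gas phase.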